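Begin with the groups on the reacting atoms in `C/[CH:7]=[N+:2](/C)[O-:1].CC[C:3](C)=[CH2:9]>>CC[C@@:3]1(C)[C@H:7](C)[N:2](C)[O:1][CH2:9]1`. C7 carries a methyl group and one hydrogen, and it is doubly bonded to N2. N2 carries a methyl group and the formal positive charge, and O1 carries the formal negative charge. On the other partner, C3 carries a methyl group and an ethyl group, while C9 is a bare methylene end. As drawn, from left to right, this step is a 1,3-dipolar cycloaddition of a nitrone to an alkene.

Which bonds have to change? C7-C3 forms and O1-C9 forms. C7-N2 drops to a single bond, and so does C3-C9. The product ring holds five atoms: O1, N2, C7, C3 and C9.

What should this pairing cost? The forecaster reasoned that C3 would become a quaternary centre right beside C7. It expected a cost at the new C7-C3 contact. The forecaster judged that the alkyl groups on the alkene would strengthen the interaction with the nitrone slightly. The forecaster reasoned that the cost at C7-C3 would outweigh this gain. A barrier above that of the addition to plain ethylene would be the result. And the energy of reaction? The forecaster reasoned that two pi bonds becoming two sigma bonds should release much energy. It expected the quaternary centre and the alkyl groups in the ring to reduce that gain somewhat.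

What exactly is being asked for when one says "the barrier"? Unless something else is named, an energy here is an electronic energy at ωB97M-V/def2-TZVP on geometries from B3LYP-D3(BJ)/def2-SVP in the gas phase and a barrier is counted from the separated molecules. The calculation gives the step a barrier of 22.4 kcal/mol above the separated molecules, in electronic energy at ωB97M-V/def2-TZVP//B3LYP-D3(BJ)/def2-SVP in the gas phase. The blind forecast of 20.0 kcal/mol for the barrier in electronic energy above the separated molecules at ωB97M-V/def2-TZVP//B3LYP-D3(BJ)/def2-SVP in the gas phase came out 2.4 kcal/mol too low.

How much of that figure hangs on the method applied to the same structures? With the saddle point and the minima on both sides kept as optimised at B3LYP-D3(BJ)/def2-SVP, the barrier in electronic energy above the separated molecules in the gas phase comes to 16.2 kcal/mol at B3LYP-D3(BJ)/def2-SVP, 25.9 kcal/mol at B3LYP/6-31G(d), 15.9 kcal/mol at B3LYP-D3(BJ)/6-31G(d), 24.0 kcal/mol at ωB97X-D/def2-TZVP and 22.4 kcal/mol at ωB97M-V/def2-TZVP. What does each alternative do, set against the method that made the geometries? With B3LYP-D3(BJ)/def2-SVP as the reference, B3LYP/6-31G(d)//B3LYP-D3(BJ)/def2-SVP gives a barrier, counted from the separated molecules, that is 9.7 kcal/mol higher, in electronic energy in the gas phase. Next, with B3LYP-D3(BJ)/def2-SVP as the reference, B3LYP-D3(BJ)/6-31G(d)//B3LYP-D3(BJ)/def2-SVP moves the barrier, counted from the separated molecules, by no more than 0.3 kcal/mol, in electronic energy in the gas phase: the two values count as about the same. Then, with B3LYP-D3(BJ)/def2-SVP as the reference, ωB97X-D/def2-TZVP//B3LYP-D3(BJ)/def2-SVP gives a barrier, counted from the separated molecules, that is 7.8 kcal/mol higher, in electronic energy in the gas phase.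

And what does a surrounding continuum do to the barrier? The barrier, counted from the separated molecules, rises by 3.3 kcal/mol on the way from the gas phase into a conductor-like polarizable continuum model of acetonitrile, at B3LYP-D3(BJ)/def2-SVP, in electronic energy. Alongside it, the barrier, counted from the separated molecules, rises by 3.2 kcal/mol on the way from the gas phase into the SMD (solvation model based on density) continuum model of acetonitrile, at B3LYP-D3(BJ)/def2-SVP, in electronic energy. Next, the barrier, counted from the separated molecules, rises by 1.8 kcal/mol on the way from the gas phase into a conductor-like polarizable continuum model of toluene, at B3LYP-D3(BJ)/def2-SVP, in electronic energy. Finally, the barrier, counted from the separated molecules, rises by 2.4 kcal/mol on the way from the gas phase into the SMD (solvation model based on density) continuum model of toluene, at B3LYP-D3(BJ)/def2-SVP, in electronic energy.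

Where does the step lead? The step delivers a -28.2 kcal/mol reaction energy between the separate, relaxed molecules of the two sides, in electronic energy at ωB97M-V/def2-TZVP//B3LYP-D3(BJ)/def2-SVP in the gas phase. The blind forecast of -24.0 kcal/mol for the reaction energy in electronic energy between the separate, relaxed molecules of the two sides at ωB97M-V/def2-TZVP//B3LYP-D3(BJ)/def2-SVP in the gas phase came out 4.2 kcal/mol too high. The path shows a -24.7 kcal/mol reaction energy between the minima at the two ends of the path, in electronic energy at ωB97M-V/def2-TZVP//B3LYP-D3(BJ)/def2-SVP in the gas phase. Its ends also show a -19.8 kcal/mol reaction energy between the minima at the two ends of the path, in electronic energy at B3LYP-D3(BJ)/def2-SVP in the gas phase.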